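Let us start with what stands on the board. The diene `[CH2:3]=[CH:8][C:4](=[CH2:5])C(F)(F)F` carries a trifluoromethyl group on C4, one of its two inner carbons, while C8 next to it bears only hydrogen; C3 and C5 are the methylene ends. The partner `[CH2:6]=[CH:7]C=O` has a formyl group on C7 and a bare methylene at C6. Going to `O=C[C@@H:7]1[CH2:3][CH:8]=[C:4](C(F)(F)F)[CH2:5][CH2:6]1`, C3-C7 forms and C5-C6 forms. C8-C4 rises to a double bond. C3-C8 drops to a single bond, C4-C5 drops to a single bond, and C7-C6 drops to a single bond. At the transition state the reacting atoms form a ring of six atoms; the approach is endo, and the formyl group is s-cis to the C7-C6 double bond.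

How high is the climb? The forecaster reasoned that the trifluoromethyl group pulls density out of the whole diene, and it reasoned that the formyl group does the same to the alkene. With both partners depleted, the forecaster expected a wide orbital gap and a barrier above that of an unsubstituted diene with the same aldehyde. For the reaction energy, the forecaster argued that two pi bonds are traded for two sigma bonds, and it expected the fluorinated group to change this hardly at all.

Before we write an energy down, we fix our convention: energies are given in electronic energy at ωB97M-V/def2-TZVP//B3LYP-D3(BJ)/def2-SVP in the gas phase, unless something else is named, and a barrier is counted from the separated molecules. For our saddle point, keeping the structures of the saddle point and of the minima on both sides as B3LYP-D3(BJ)/def2-SVP gave them, the barrier in electronic energy above the separated molecules in the gas phase is 8.1 kcal/mol at B3LYP-D3(BJ)/def2-SVP, 17.1 kcal/mol at B3LYP/6-31G(d), 9.8 kcal/mol at PBE0-D3(BJ)/def2-TZVP and 15.6 kcal/mol at ωB97M-V/def2-TZVP. On the height of the climb, the blind forecast of 22.0 kcal/mol for the barrier in electronic energy above the separated molecules at ωB97M-V/def2-TZVP//B3LYP-D3(BJ)/def2-SVP in the gas phase was 6.4 kcal/mol too high.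

We now step through the levels on the same geometries. With the first of them, set against B3LYP-D3(BJ)/def2-SVP, B3LYP/6-31G(d)//B3LYP-D3(BJ)/def2-SVP raises the barrier, counted from the separated molecules, by 9.0 kcal/mol, both in electronic energy in the gas phase. With the next, set against B3LYP-D3(BJ)/def2-SVP, PBE0-D3(BJ)/def2-TZVP//B3LYP-D3(BJ)/def2-SVP raises the barrier, counted from the separated molecules, by 1.8 kcal/mol, both in electronic energy in the gas phase.

That leaves the far side of the step, where the calculation finds a reaction energy in electronic energy between the separate, relaxed molecules of the two sides at ωB97M-V/def2-TZVP//B3LYP-D3(BJ)/def2-SVP in the gas phase that comes to -48.5 kcal/mol. The blind forecast of -39.0 kcal/mol for the reaction energy in electronic energy between the separate, relaxed molecules of the two sides at ωB97M-V/def2-TZVP//B3LYP-D3(BJ)/def2-SVP in the gas phase was 9.5 kcal/mol too high.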